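`COC(OC)[CH2:1][OH:4].C[C:3](C(F)(F)F)=[O:5]`

The bonds to be made, H1-C3 and H4-O5, and those to be broken, H1-C1 and O4-H4, carry the atom labels of `COC(OC)[CH2:1][OH:4].C[C:3](C(F)(F)F)=[O:5]>>COC(OC)[CH:1]=[O:4].C[C@H:3](C(F)(F)F)[OH:5]`.

The step drawn here, read from left to right, is an uncatalysed transfer of two hydrogens from an alcohol to a carbonyl group.

The alcohol `COC([CH2:1][OH:4])OC` is a primary alcohol. Its carbon C1 bears O4, two hydrogens, one of them H1, and a neighbouring carbon that carries two methoxy groups and one hydrogen. O4 bears H4. The carbonyl partner `C[C:3](=[O:5])C(F)(F)F` is a ketone. Its carbon C3 is double-bonded to O5 and carries a methyl group and a trifluoromethyl group, with no hydrogen on C3 as drawn. The two hydrogens that change partners start on different atoms of the alcohol, H1 on carbon and H4 on oxygen.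

At the alcohol, H1-C1 and O4-H4 break and C1-O4 rises to a double bond. This gives the aldehyde `COC([CH:1]=[O:4])OC`, in which C1 now bears a single hydrogen. At the ketone, H1-C3 and H4-O5 form and C3-O5 drops to a single bond. This gives the secondary alcohol `C[C@@H:3]([OH:5])C(F)(F)F`, in which C3 is a new stereocentre, drawn as one enantiomer. The equation gives the end points of these changes and assigns them no sequence. The two methoxy groups, the methyl group and the trifluoromethyl group stand on both sides of the arrow as drawn on the left.

Gas phase, electronic energies, barriers from the separated molecules; the geometries come from B3LYP-D3(BJ)/def2-SVP.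

The barrier of this step: 18.8 kcal/mol at B3LYP-D3(BJ)/def2-SVP; 25.5 kcal/mol at B3LYP-D3(BJ)/def2-TZVP; the move, +6.7 kcal/mol.

That move has a median of +5.4 kcal/mol in its class (51 steps computed alike) and runs from +4.7 kcal/mol to +6.1 kcal/mol in eight of ten: this step lies over the upper end of that span.

A next step of this class computed alike: its barrier at B3LYP-D3(BJ)/def2-SVP plus the class's median, give or take 0.7 kcal/mol, is what to expect at B3LYP-D3(BJ)/def2-TZVP: it held in eight of ten or more of these steps.

For this step the sum is 24.2 kcal/mol and the barrier at B3LYP-D3(BJ)/def2-TZVP 25.5 kcal/mol: 1.3 kcal/mol apart, outside the allowance; taken as it is, the barrier at B3LYP-D3(BJ)/def2-SVP misses that at B3LYP-D3(BJ)/def2-TZVP by 6.7 kcal/mol; this step is one of the 51 steps counted.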